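On seeing `C=[C:1]=[CH:4][NH2:2]` beside `N[C:8](=[O:9])O`, the forecaster thought of an ene-like addition across a carbonyl group. The drawn structures give the bookkeeping: C8-C1 forms, O9-H2 forms, N2-H2 breaks, and the six atoms N2, C4, C1, C8, O9 and H2 make up the ring in which this happens. For naming, partner A is `C=[C:1]=[CH:4][NH2:2]`, which bears C1, N2, C4 and H2, and partner B is `N[C:8](=[O:9])O`, which bears C8 and O9.

How high should the barrier be? The forecaster reasoned that the central allene carbon, conjugated to the amino group through C4, would be a reasonable nucleophile. The forecaster judged the carbonyl carbon a weak electrophile, since it thought that the amino and hydroxyl groups on that carbon would blunt it. It reasoned that trading the carbonyl bond for a carbon-nitrogen double bond would leave the product without a strong advantage. The forecaster therefore expected a costly climb from the encounter complex.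

Where on the path should the saddle point lie? The forecaster argued that a reluctant electrophile and a product not strongly favoured should push the transition state toward the product side, and it called the transition state late.

Where should the proton stand? The forecaster pictured H2 shared between N2 and O9 and past the midpoint of its transfer. It reasoned that the oxygen would pull the proton strongly, so the new bond to oxygen was expected to be somewhat shorter than the stretched bond to nitrogen.

Now the geometry. The calculation locates a saddle point with C8-C1 at 2.22 Å and O9-H2 at 1.11 Å and N2-H2 at 1.43 Å at the transition state. For reference, the path starts with an N2-H2 distance of 1.01 Å at the reactant end of the path and ends with an O9-H2 distance of 0.97 Å at the product end of the path.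

How far has each bond come? A word on definitions: the bond orders are of Wiberg's kind, in the IAO basis and the charges are IAO charges, at B3LYP-D3(BJ)/def2-SVP. By that measure, C8-C1 has made 35% of its change in bond order at the transition state, while O9-H2 has made 65% of its change in bond order and N2-H2 has made 68% of its change in bond order. Over the set, on average the three forming and breaking bonds stand at 56% of their change in bond order. The calculation also finds that the path has a single stage.

What does the climb cost? The convention is this: unless something else is named, an energy here is an electronic energy at ωB97M-V/def2-TZVP on geometries from B3LYP-D3(BJ)/def2-SVP in the gas phase, and a barrier is counted from the complex of the two partners. The calculation gives a barrier of 51.7 kcal/mol in electronic energy above the complex of the two partners at ωB97M-V/def2-TZVP//B3LYP-D3(BJ)/def2-SVP in the gas phase. Across the path it gives a reaction energy of 5.0 kcal/mol in electronic energy between the minima at the two ends of the path at ωB97M-V/def2-TZVP//B3LYP-D3(BJ)/def2-SVP in the gas phase. As to what each molecule pays to reach its shape at the saddle point, the electronic distortion energy of partner B at B3LYP-D3(BJ)/def2-SVP in the gas phase, 20.5 kcal/mol, is smaller than that of partner A, 62.6 kcal/mol.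

The verdicts come item by item. On the barrier: the blind forecast of 31.0 kcal/mol for the barrier in electronic energy above the complex of the two partners at ωB97M-V/def2-TZVP//B3LYP-D3(BJ)/def2-SVP in the gas phase came out 20.7 kcal/mol too low. On the position of the saddle point: the blind forecast that the transition state would be late does not hold: the saddle point is central. On the new bond to oxygen: the blind forecast of 1.20 Å for O9-H2 at the transition state came out 0.09 Å too long, which counts as a hit. On the bond to nitrogen: the forecast of 1.30 Å for N2-H2 came out 0.13 Å too short, which counts as a hit.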